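When `CC[N-:7]/[N+:6](C)=[N:9]/C` meets `CS[C:5]#[CH:2]`, does N7 bond to C5 or to C2?

The answer starts from the atoms as drawn. In the three-nitrogen chain, N7 carries the ethyl group and the formal negative charge, N6 carries a methyl group and the formal positive charge, and N9 carries a methyl group and a double bond to N6. In the alkyne, C5 carries the methylthio group and C2 carries the hydrogen. Two bonds form on each path, each joining an end nitrogen of the chain to an alkyne carbon, and there are two ways to pair these atoms.

Path 1 is drawn as `CC[N-:7]/[N+:6](C)=[N:9]/C.CS[C:5]#[CH:2]>>CC[N:7]1[N:6](C)[N:9](C)[CH:2]=[C:5]1SC`. Here N9-C2 forms and N7-C5 forms. Path 2 is drawn as `CC[N-:7]/[N+:6](C)=[N:9]/C.CS[C:5]#[CH:2]>>CC[N:7]1[N:6](C)[N:9](C)[C:5](SC)=[CH:2]1`. Here N9-C5 forms and N7-C2 forms. Each product is a five-membered ring holding N7, N6, N9, C2 and C5, with a double bond between C2 and C5, and N9-N6 drops to a single bond on either path. The two products differ in where the methylthio group stands: on the ring carbon bonded to N7 in path 1, and on the ring carbon bonded to N9 in path 2.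

This leaves three open questions. How high is the barrier on each path? How far apart do the two barriers lie? What distinguishes the two transition states?

The structures at the saddle points come in first. At the transition state of each path, the reacting atoms form a ring of five atoms. For the language of what comes next, by bond order is meant the Wiberg bond order in the IAO basis, by charge the IAO charge, at B3LYP-D3(BJ)/def2-SVP. As for the position along the path, the transition state is early in both paths.

Now the heights. For all energies here, the level is ωB97M-V/def2-TZVP//B3LYP-D3(BJ)/def2-SVP in the gas phase and the energies are given in electronic energy, unless something else is named; a barrier is counted from the separated molecules. Setting the two saddle points side by side, the barrier in electronic energy above the separated molecules at ωB97M-V/def2-TZVP//B3LYP-D3(BJ)/def2-SVP in the gas phase on path 2, 23.2 kcal/mol, and that on path 1, 23.3 kcal/mol, are about the same. For the gap between the two paths, the barrier in electronic energy above the separated molecules at ωB97M-V/def2-TZVP//B3LYP-D3(BJ)/def2-SVP in the gas phase of path 1 and that of path 2 lie 0.1 kcal/mol apart, which counts as about the same. On the pairing asked about at the start, path 2 and path 1 lie too close to name a winner.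

What distinguishes the two transition states? Across the reacting atoms, the two paths are about the same in the mean share of their change in bond order that the two forming bonds have made, the charge on N9, the charge on N7 and the synchronicity, all at the transition state. The alkyne carbons remain to be read, and each one can be compared across the paths. Path 1 shows a charge of -0.23 e on C2 at the transition state of path 1 and a charge of -0.25 e on C5. Path 2 shows a charge of -0.22 e on C2 at the transition state of path 2 and a charge of -0.25 e on C5.

The two ring products have energies of their own to compare. The reaction energy in electronic energy between the separate, relaxed molecules of the two sides at ωB97M-V/def2-TZVP//B3LYP-D3(BJ)/def2-SVP in the gas phase on path 2, -56.4 kcal/mol, and that on path 1, -56.4 kcal/mol, are about the same. A second reading of the same two saddle points comes from the method behind their geometries. The barrier in electronic energy above the separated molecules at B3LYP-D3(BJ)/def2-SVP in the gas phase on path 2, 18.2 kcal/mol, and that on path 1, 18.3 kcal/mol, are about the same.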